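At the reactant end of the path, before any bond has started to change, a single molecule stands alone: `C[BH-](C)[O+]=C[C@@H](C)c1ccc(Br)cc1`. With labels on the reacting atoms, the whole step is drawn as `C[C@@H](c1ccc(Br)cc1)[CH:8]=[O+:2][BH-:5](C)C>>C[C@@H](c1ccc(Br)cc1)[CH2:8][O:2][B:5](C)C`. The step drawn here, read from left to right, is a hydride shift from boron to carbon in the Lewis adduct of a borane and a carbonyl compound.

In the reactant, C8 is the carbonyl carbon. It is joined by a double bond to O2, and it carries one hydrogen that stays in place throughout the step. Its third neighbour is a stereocentre, which bears a hydrogen, a methyl group and a para-bromophenyl group. The reacting carbon therefore has a hydrogen on one side and a branched carbon on the other. O2 bears a formal positive charge and has two neighbours, C8 and B5. B5 bears a formal negative charge and has four substituents: O2, H5 and two methyl groups. H5 is thus the one hydrogen on boron, and it is the atom that moves.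

Reading across the arrow, the bond B5-H5 breaks and the new bond H5-C8 forms. These are the one bond drawn as breaking and the one drawn as forming. C8-O2 drops to a single bond. O2 and B5 remain neighbours, drawn with a single line on both sides of the arrow.

The product is `C[B:5](C)[O:2][CH2:8][C@@H](C)c1ccc(Br)cc1`, and no formal charge is drawn anywhere in it. C8 is now a methylene carbon with four neighbours: the former H5, the hydrogen it already carried, O2 and the stereocentre. O2 is a neutral oxygen linking C8 to B5. B5 now has three substituents, O2 and the two methyl groups. The two methyl groups stay on boron, and the bromine stays on its ring. The stereocentre next to C8 keeps all four of its substituents, and its configuration is drawn the same on both sides of the arrow.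

A bond's progress is the share made of its change in Wiberg bond order from end to end of the path; the energies, electronic, in the gas phase, at B3LYP-D3(BJ)/def2-SVP, count from the minimum at the reactant end of the path. The step has a barrier of 10.6 kcal/mol and a reaction energy of -48.8 kcal/mol. At the saddle point H5-C8 measures 1.93 Å (bond order 0.10) and B5-H5 measures 1.26 Å (bond order 0.80). At the saddle point the two forming and breaking bonds have come 13% of their way on the mean; its class, 85 steps computed alike, has a median of 10%, with eight of ten from 4% to 14%: this step lies at the upper edge of that span, within a point of its end. Halved at the median of their reaction energies, -37.5 kcal/mol, these steps show a median of 12% at the saddle points of the more downhill half and of 10% in the other half: 2 points apart, the more downhill half the further along, but step by step the tie is weak (a correlation of -0.16 between reaction energy and progress; short of -0.50): in this class the two halves do not part clearly; this step is of the more downhill half. The 116 classes computed alike, cut in three by their median reaction energies: in the most downhill third (-107.7 kcal/mol to -31.9 kcal/mol) the classes' saddle points lie at a median of 27%, in the middle third at 40%, in the third at the uphill end (-6.0 kcal/mol to +37.8 kcal/mol) at 51%; this step's class, at -37.5 kcal/mol, is of the first third; for related steps textbooks know this direction, the more downhill the earlier the saddle point, as the Hammond postulate; inside this step's own class, as said, the halves do not show it. Eight of ten or more of the steps of this step's class keep within 6 points of its median; allow for as much on a next step of the class.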